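On seeing `C[C:8]1=[C:1](N)[CH:5](N)[N:3]=[N:2]1` and its open-chain product `C[C:8](=[N+:2]=[N-:3])/[C:1](N)=[CH:5]/N`, the forecaster thought of a five-membered ring that unzips at a single point. The drawn structures show what is at stake. C5 is the saturated ring carbon, it carries an amino group and a hydrogen, and it is joined to N3 on one side and to C1 on the other. C1 bears the second amino group, and C8 bears the methyl group and is joined to N2. In the product the ring is gone: C5-N3 breaks, N2 and N3 stand as the diazo unit on C8, and C8-N2 and C5-C1 rise to double bonds while C1-C8 drops to a single bond.

The forecaster reasoned that the breaking bond would part heterolytically. It reasoned that the amino group on C5 would feed electron density into a carbon turning cation-like, and, mistakenly, that the amino group on C1 would help to carry the positive charge, though that group sits on the middle carbon of the allyl unit and cannot take up the charge by resonance. To the forecaster, the nitrogen side would pass the charge on toward N2 and into the diazo unit, which it pictured as a good place for that charge to end. The forecaster concluded that push on the carbon side and pull on the nitrogen side should make the ring opening facile, and that the conjugated product should add driving force. From this it expected a barrier of moderate height. The forecaster assumed a polarised step that releases energy, so it expected the transition state to come early. The breaking bond, it thought, would need only a limited stretch before the ring falls open.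

The calculated path can be taken up with the geometry of the breaking bond. The path runs in one stage, and the saddle point carries a single imaginary frequency of 293i cm-1. The optimised structures have C5-N3 measuring 1.49 Å at the reactant end of the path and C5-N3 measuring 2.37 Å at the transition state. For this distance, the forecast of 2.00 Å for C5-N3 came out 0.37 Å too short.

The next question is how the electrons are distributed at that geometry. Throughout, by bond order is meant the Wiberg bond order in the IAO basis, by charge the IAO charge, at B3LYP-D3(BJ)/def2-SVP. The saddle point shows a bond order of 0.33 for C5-N3 at the transition state, and along the nitrogen side a bond order of 2.06 for N3-N2. In the carbon chain the calculation finds a bond order of 1.34 for C5-C1 and a bond order of 1.25 for C1-C8. The charges at the two ends of the breaking bond can be set against their starting values. The carbon end is described by C5 with a charge of 0.06 e at the reactant end of the path and C5 with a charge of -0.14 e at the transition state. On these charges, the guess that C5 would turn cation-like does not hold. The nitrogen end is described by N3 with a charge of -0.21 e at the reactant end of the path and N3 with a charge of -0.18 e at the transition state.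

How far along is the breaking bond at the saddle point? In the calculation, C5-N3 stands at 71% of its change in bond order. The blind forecast that the transition state would be early does not hold: the saddle point is late.

The energies remain. As a convention, what follows is electronic energy at ωB97M-V/def2-TZVP on geometries from B3LYP-D3(BJ)/def2-SVP in the gas phase wherever nothing else is named, with each barrier counted from the minimum at the reactant end of the path. The two minima are related by a reaction energy in electronic energy between the minima at the two ends of the path at ωB97M-V/def2-TZVP//B3LYP-D3(BJ)/def2-SVP in the gas phase that comes to 19.5 kcal/mol. At this level the step is uphill, so the guess that it releases energy does not hold. The climb to the saddle point comes out as a barrier of 38.6 kcal/mol in electronic energy above the minimum at the reactant end of the path at ωB97M-V/def2-TZVP//B3LYP-D3(BJ)/def2-SVP in the gas phase. On this quantity, the blind forecast of 20.0 kcal/mol for the barrier in electronic energy above the minimum at the reactant end of the path at ωB97M-V/def2-TZVP//B3LYP-D3(BJ)/def2-SVP in the gas phase came out 18.6 kcal/mol too low.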